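Which molecules stand on the two sides of `O=[C:3]([N:6]=[N+:5]=[N-:1])[CH2:2]CC(F)F>>[N:1]#[N:5].O=[C:3]=[N:6][CH2:2]CC(F)F`, which bonds change between them, and where does this step stand in its class? As drawn, from left to right, this step is a Curtius rearrangement. C2-N6 has to be made; C2-C3 and N6-N5 have to be broken. The left side is a single molecule, an acyl azide. Its carbonyl carbon C3 bears the oxygen, the azide chain at N6, and the methylene carbon C2. From C2 the carbon chain runs through a second methylene group to a terminal carbon bearing two fluorine atoms and one hydrogen. Along the azide chain, N6 is doubly bonded to N5 and N5 doubly bonded to N1, with a positive formal charge drawn on N5 and a negative one on N1. The right side holds two molecules, both drawn without formal charges. One is dinitrogen, N1 and N5 joined by a triple bond. The other is an isocyanate, in which C3 stands between the oxygen and N6, each doubly bonded to it. C3-N6 rises to a double bond. C2 passes from C3 to N6, taking the fluorinated chain with it. Only the level of the energy changes: the geometries are those of B3LYP-D3(BJ)/def2-SVP; the comparison is of electronic energies in the gas phase; each reaction energy is taken between the separate, relaxed molecules of the two sides. The reaction energy of this step is -45.2 kcal/mol at B3LYP/def2-SVP, -42.1 kcal/mol at B3LYP-D3(BJ)/def2-SVP: a shift of +3.1 kcal/mol. Among the 224 steps counted for this class, the shift has its median at +3.2 kcal/mol; +2.4 kcal/mol to +3.8 kcal/mol holds eight of ten; among those counted, this step lies inside that span. For a further step of this class, its reaction energy at B3LYP/def2-SVP plus 3.2 kcal/mol stands for the one at B3LYP-D3(BJ)/def2-SVP, with a margin of 0.8 kcal/mol, as far as that span reaches from the median; the margin is on the shift between the two levels alone, not on how accurate either level is. On this step: -45.2 kcal/mol plus 3.2 kcal/mol gives -42.0 kcal/mol; at B3LYP-D3(BJ)/def2-SVP the calculation gives -42.1 kcal/mol, a gap of 0.1 kcal/mol, inside the margin. With the geometries unchanged, a better level, ωB97M-V/def2-TZVP, gives this step a reaction energy of -51.2 kcal/mol.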